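Right, let's read this one together, and look at what sits on the reacting atoms in the step as drawn: `COC[C:7](=[C:10]=[O:2])[C:6](C)=[O:9].FC(F)(F)[CH:3]=[O:4]>>COC[C:7]1=[C:6](C)[O:9][C@H:3](C(F)(F)F)[O:4][C:10]1=[O:2]`. As drawn, from left to right, this step is a [4+2] cycloaddition of an alpha-oxoketene with a carbonyl compound to a 1,3-dioxin-4-one. What is the molecule on the left? Its centre is C7, which carries a methoxymethyl group. C7 is double-bonded to C10, and C10 is double-bonded to O2. Also bonded to C7 is C6, which bears a methyl group and is double-bonded to O9. And the partner? It is trifluoroacetaldehyde: C3 carries one hydrogen and a trifluoromethyl group and is double-bonded to O4. What do you find on the right? One molecule, built on a ring of six members. Start at C7 and you meet C6, O9, C3, O4 and C10, and then C7 again. O2 stands outside the ring as the carbonyl oxygen on C10. C3 now has two oxygens, O9 and O4, beside its hydrogen and its trifluoromethyl group, and it is drawn as a stereocentre with one definite configuration. Which bonds are new? O9-C3 forms, and C10-O4 forms. Which are gone? As drawn, no bond breaks. C3-O4 drops to a single bond. O9-C6 drops to a single bond. C7-C10 drops to a single bond. C6-C7 rises to a double bond. A reaction energy is the difference between the separate, relaxed molecules of the two sides; both levels are run on one set of geometries, from B3LYP-D3(BJ)/def2-SVP; the energies are electronic, in the gas phase. For this step the calculation gives a reaction energy of -36.8 kcal/mol at B3LYP-D3(BJ)/def2-SVP and of -26.6 kcal/mol at B3LYP-D3(BJ)/def2-TZVP, a shift of +10.2 kcal/mol. Among the 473 steps counted for this class, the median shift is +7.6 kcal/mol, with eight of ten between +6.4 kcal/mol and +9.2 kcal/mol; this step, one of those counted, lies over that span. For a further step in this class, the estimate of the reaction energy at B3LYP-D3(BJ)/def2-TZVP is the value at B3LYP-D3(BJ)/def2-SVP plus 7.6 kcal/mol, allowing 1.6 kcal/mol, as far as that span reaches from the median; it is the shift's spread that the margin measures: how near either level comes to the true value is another matter. For this step the rule yields -36.8 kcal/mol plus 7.6 kcal/mol, that is -29.2 kcal/mol; the value computed at B3LYP-D3(BJ)/def2-TZVP is -26.6 kcal/mol; the difference, 2.6 kcal/mol, is outside the margin. B3LYP-D3(BJ)/def2-TZVP puts this step's reaction energy too high: on the same geometries ωB97M-V/def2-TZVP gives -33.8 kcal/mol.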